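How high is the barrier of the step below, and where does it finish? Here is the reaction as drawn: `c1(F)cc2c(c(OC)c1N1C[C@@H:8](NC)C/C(=N\OC)C1)n(C1CC1)cc(c2=O)C(=O)O.c12ccccc2C([N:3](C1=O)[O:7])=O>>OC(c1cn(C2CC2)c2c(c1=O)cc(c(c2OC)N1C/C(=N/OC)C[C:8](NC)C1)F)=O.c1ccc2c(c1)C([N:3]([OH:7])C2=O)=O`. Read left to right, the step is a hydrogen atom transfer to the phthalimide N-oxyl radical.

What has to change? Read it off the drawing: H8-O7 forms and C8-H8 breaks. What surrounds these atoms? In the substrate, C8 carries H8 and a methylamino group, and its other two neighbours are ring methylene carbons. Now look at that ring as a whole. It has six members, and one of them is a nitrogen that bears the fused bicyclic part of the molecule. Another member is a carbon with a double bond to a nitrogen, and that nitrogen bears a methoxy group.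

And the partner? The phthalimide oxyl has a five-membered ring fused to a benzene ring. O7, the radical oxygen, is bonded to N3, and N3 is bonded to two carbonyl carbons.

So you have your atoms. How long is C8-H8 to begin with? The substrate has C8-H8 measuring 1.09 Å at the reactant end. And at the transition state? The computed structure has an H8-O7 length of 1.30 Å and C8-H8 at 1.27 Å in the transition state. The new bond then stands with H8-O7 at 0.99 Å at the product end.

Now look next door to the oxygen. N3-O7 is drawn as a single bond on both sides, so what do its lengths say? For N3-O7 the computation gives N3-O7 of length 1.25 Å in the path's first minimum, N3-O7 at 1.32 Å at the transition state and N3-O7 at 1.36 Å at the path's end.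

Now for the height. One convention applies here: gas-phase electronic energy is meant, counted from the two partners' complex. The source of both geometries and energies is a neural network potential named OrbMol v2. The potential stands in for ωB97M-V/def2-TZVPD. A small network taught on like steps at the potential's target DFT level corrected the electronic energies. This step has a 20.1 kcal/mol barrier. And where does it finish? It comes with an energy of reaction of 12.3 kcal/mol, from start to end of the path, where the products stay together as one complex. The barrier starts from a single conformer and arrangement of the partners, and a lower one is not ruled out. Zero-point energy is left out of the electronic energies, while a hydrogen moves in this step.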